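Student: if I swap the trifluoromethyl group on this alkyne for an oxazol-2-yl ring, what happens to the barrier of the cycloaddition?

Tutor: Let us begin with the drawing, before any energy comes in. One partner in both reactions is `C[N+:4](=[CH2:6])[N-:3]C(=O)C(F)(F)F`. Its N3 carries the trifluoroacetyl group, its N4 carries a methyl group, and C6 is the methylene end joined to N4. The other partner in the first member is the alkyne `FC(F)(F)C[C:5]#[CH:2]`, where C2 is the terminal carbon and C5 the internal one. Written out, the whole reaction is `C[N+:4](=[CH2:6])[N-:3]C(=O)C(F)(F)F.FC(F)(F)C[C:5]#[CH:2]>>C[N:4]1[CH2:6][CH:2]=[C:5](CC(F)(F)F)[N:3]1C(=O)C(F)(F)F`. Look at what the arrow does: C6-C2 forms and N3-C5 forms. A five-membered ring closes, and C6-N4 drops to a single bond.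

Now the one change. In the second member the alkyne is `c1coc(C[C:5]#[CH:2])n1`, with an oxazol-2-yl ring in the place of the trifluoromethyl group. Neither group stands on an atom that gains a bond. Each sits on the methylene attached to C5, one saturated carbon away from the new bond at C5.

What might one guess from that alone? The forecaster reasoned that the trifluoroacetyl group would leave the dipole short of electrons. It reasoned that the alkyne would then act as the electron-rich partner. The trifluoromethyl group was expected to deplete the alkyne even through the methylene. The oxazol-2-yl ring was expected to withdraw less and to offer weak stabilising contacts to the incoming dipole. The forecaster concluded that the oxazol-2-yl member would have the lower barrier, and it expected the intervening carbon to damp the gap.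

Energies are given in electronic energy at ωB97M-V/def2-TZVP//B3LYP-D3(BJ)/def2-SVP in the gas phase and a barrier is counted from the separated molecules, unless something else is named. The blind forecast that the oxazol-2-yl member would have the lower barrier holds: the barrier in electronic energy above the separated molecules at ωB97M-V/def2-TZVP//B3LYP-D3(BJ)/def2-SVP in the gas phase for the oxazol-2-yl member, 11.8 kcal/mol, is lower than that for the trifluoromethyl member, 14.0 kcal/mol. On the size of the effect, the blind forecast of 1.5 kcal/mol for the gap by which the oxazol-2-yl member would lie below the other, both barriers taken in electronic energy above the separated molecules at ωB97M-V/def2-TZVP//B3LYP-D3(BJ)/def2-SVP in the gas phase, came out 0.7 kcal/mol too small, which counts as a hit. Read from one member to the other, the barrier in electronic energy above the separated molecules at ωB97M-V/def2-TZVP//B3LYP-D3(BJ)/def2-SVP in the gas phase of the oxazol-2-yl member lies 2.2 kcal/mol below that of the trifluoromethyl member.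

So let us look at the two transition states. Bond orders are Wiberg bond orders in the IAO basis and charges are IAO charges, at B3LYP-D3(BJ)/def2-SVP. The transition state is early in both members. Turning to the two forming bonds, C6-C2 and N3-C5, and the atoms they join, the two members are about the same in the mean share of their change in bond order that the two forming bonds have made, the charge on C6, the charge on N3, the charge on C2, the charge on C5 and the synchronicity, all at the transition state.

Where does the step end? It ends at the closed ring, `CN1CC=C(CC(F)(F)F)N1C(=O)C(F)(F)F` in one member and `CN1CC=C(Cc2ncco2)N1C(=O)C(F)(F)F` in the other, and the reaction energy in electronic energy between the separate, relaxed molecules of the two sides at ωB97M-V/def2-TZVP//B3LYP-D3(BJ)/def2-SVP in the gas phase for the trifluoromethyl member, -61.0 kcal/mol, is higher than that for the oxazol-2-yl member, -62.7 kcal/mol.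

One further pair of barriers is worth a look, from the method that supplied the geometries: the barrier in electronic energy above the separated molecules at B3LYP-D3(BJ)/def2-SVP in the gas phase for the oxazol-2-yl member, 5.3 kcal/mol, is lower than that for the trifluoromethyl member, 7.8 kcal/mol.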